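Note to self, groups at the reacting atoms first, straight off the drawing: `C[C@@H:5]([CH2:7]C#N)[N+:1](C)(C)[O-:4]>>C/[CH:5]=[CH:7]\C#N.C[N:1](C)[OH:4]`. As drawn, from left to right, this step is a Cope elimination.

The reactant `C[C@@H:5]([CH2:7]C#N)[N+:1](C)(C)[O-:4]` is one neutral molecule with two formal charges on neighbouring atoms: N1 is positive and O4, bonded to it, is negative. N1 carries two methyl groups, O4 and C5, so it has four substituents and no hydrogen. C5 is a drawn stereocentre and bears a methyl group, one hydrogen, N1 and C7. C7 is a methylene carbon between C5 and the cyano group, and one of its two hydrogens is called H7 here. Worth keeping in mind: the hydrogen that moves stands on the carbon next door to C5, and the oxygen that takes it hangs on N1, the atom attached to C5. Read along the drawing, the atoms involved run O4, N1, C5, C7, H7.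

Now the changes, all in the same step. H7 passes from C7 to O4: the H7-C7 bond breaks and the H7-O4 bond forms. The C5-N1 bond breaks, which splits the molecule in two. The C7-C5 bond rises to a double bond.

Two neutral molecules come out, and the formal charges are gone. In `C/[CH:5]=[CH:7]\C#N` the new carbon-carbon double bond joins C5, now bearing the methyl group and one hydrogen, to C7, now bearing the cyano group and one hydrogen; the drawing has methyl and cyano cis, and the stereocentre is gone. In `C[N:1](C)[OH:4]`, dimethylhydroxylamine, N1 is a neutral amine-type nitrogen still bonded to O4, and O4 now bears the former H7.

Geometries from B3LYP-D3(BJ)/def2-SVP; on them electronic energies in the gas phase, barriers from the reactant at its lowest located minimum. At B3LYP/def2-SVP this step's barrier is 11.2 kcal/mol, at B3LYP-D3(BJ)/def2-SVP 11.5 kcal/mol: a move by +0.3 kcal/mol. In its class, 58 steps computed alike, the same change comes to +0.6 kcal/mol in the median and to between -0.2 kcal/mol and +1.3 kcal/mol in eight of ten: this step lies inside that span. What to allow for on a next step of this class computed alike: 0.8 kcal/mol around the barrier at B3LYP/def2-SVP with the class's median added, as in eight of ten or more of these steps. This step's own sum, 11.8 kcal/mol, misses its barrier at B3LYP-D3(BJ)/def2-SVP by 0.3 kcal/mol: within the allowance; without the median added the miss is 0.3 kcal/mol; this step is itself among the 58 steps counted.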